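`CC[C@@:9]1(CC#N)[CH2:3][C:5](=O)[O:1]1>>CC[C:9](CC#N)=[CH2:3].O=[C:5]=[O:1]`

`CC[C@@:9]1(C2CC2)[CH2:3][C:5](=O)[O:1]1>>CC[C:9](C1CC1)=[CH2:3].O=[C:5]=[O:1]`

One class holds both reactions shown: taken from left to right as drawn, either one is a loss of carbon dioxide from a beta-lactone ([2+2] cycloreversion to an alkene).

The single change between the two reactions is one group on C9: a cyanomethyl group in the cyanomethyl member, a cyclopropyl group in the cyclopropyl member. On the left-hand side of each reaction stands one molecule, built around a four-membered ring. That ring runs from O1 to C9, from C9 to C3, from C3 to C5 and from C5 back to O1, and C5 carries a second, doubly bonded oxygen outside the ring. On the right-hand side stand two molecules, an alkene and carbon dioxide, and the ring is gone. The alkene holds C3 and C9; carbon dioxide holds C5 and O1. In both reactions C3-C5 breaks and C9-O1 breaks, while C3-C9 rises to a double bond and O1-C5 rises to a double bond. The changed group sits on C9 on both sides: on a ring atom at the left, on an alkene carbon at the right, and so directly on an atom whose bonds change. In the cyanomethyl member a methylene carbon is the group's atom bonded to that carbon, with the cyano group next to it; in the cyclopropyl member the bonded atom belongs to the three-membered ring.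

The same structures, those optimised at B3LYP-D3(BJ)/def2-SVP, are used at both levels; for both members the reaction energy is taken between the separate, relaxed molecules of the two sides, right-hand side less left-hand side; a difference of 1.0 kcal/mol or less is too close to call; above that, the lower reaction energy is the more negative or less positive one; only the level changes; the reaction energies stay electronic and in the gas phase.

The cyanomethyl member's reaction energy at M06-2X/def2-TZVP amounts to -7.5 kcal/mol, the cyclopropyl member's to -5.5 kcal/mol: a difference of 2.0 kcal/mol, and the cyanomethyl member lies lower.

Taken at ωB97M-V/def2-TZVP, the reaction energy is -5.8 kcal/mol in the cyanomethyl member's case and -3.9 kcal/mol in the cyclopropyl member's: a difference of 1.9 kcal/mol, and the cyanomethyl member lies lower.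

The difference, the cyclopropyl member's reaction energy less the cyanomethyl member's, is itself a reaction energy: that of a formal exchange, the cyclopropyl member's reaction run forwards and the cyanomethyl member's run backwards.

Putting ωB97M-V/def2-TZVP in place of M06-2X/def2-TZVP shifts the cyanomethyl member's reaction energy by +1.7 kcal/mol and the cyclopropyl member's by +1.6 kcal/mol; that takes the difference from +2.0 kcal/mol to +1.9 kcal/mol: a change of 0.1 kcal/mol.

The count for this class covers 196 pairs built from 106 reactions: one reaction energy shifts by 1.7 kcal/mol and a pair's difference by 0.3 kcal/mol (median sizes); in eight pairs out of ten the difference changes by 0.5 kcal/mol at most; 140 pairs can be ranked at M06-2X/def2-TZVP, and at ωB97M-V/def2-TZVP the ranking is unchanged in 137, reversed in none and lost, as too close, in 3; this pair was itself counted.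

Given a further pair from this class, the difference at M06-2X/def2-TZVP is kept as the estimate at ωB97M-V/def2-TZVP, with 0.5 kcal/mol either way covering eight cases out of ten; in 137 of the 140 ranked pairs the lower member stays the same; one reaction energy alone shifts by 1.7 kcal/mol in the median, at least double the 0.3 kcal/mol of a difference; what is measured is the change of level, not the error of either level.

The rule, applied to this pair, misses by 0.1 kcal/mol, within the 0.5 kcal/mol allowed; the ranking is the same both times: the cyanomethyl member lies lower at M06-2X/def2-TZVP and at ωB97M-V/def2-TZVP.

How often such an estimate holds was counted on some computed cases of the class; for further cases it may hold less often.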